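`c1coc(/[CH:4]=[CH:8]/[CH2:7][SiH3:9])c1>>c1coc([C@@H:4]([SiH3:9])[CH:8]=[CH2:7])c1`

`FC(F)(F)c1ccc(/[CH:4]=[CH:8]/[CH2:7][SiH3:9])cc1>>FC(F)(F)c1ccc([C@@H:4]([CH:8]=[CH2:7])[SiH3:9])cc1`

Each of the two reactions drawn here, read from left to right, is a 1,3-silyl shift of an allylsilane.

Same in both: a three-carbon chain, C4, C8 and C7, with a silyl group on C7. The silicon of that group is Si9, and it carries three hydrogens. C7 is a methylene carbon bonded to C8, and C8 and C4 are joined by the drawn double bond. The bond changes are also shared: Si9-C7 breaks and Si9-C4 forms. In the drawing, C4-C8 drops to a single bond and C7-C8 rises to a double bond.

The one group that differs is the group on C4. The 2-furyl member has a furan there, a five-membered ring with one oxygen, attached through the ring carbon next to that oxygen. The 4-(trifluoromethyl)phenyl member has a six-membered benzene ring there, with a trifluoromethyl group at the ring position opposite the attachment point. In both members, the group sits directly on C4, an atom that gains a bond to Si9.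

Products: C4 now carries hydrogen, Si9, C8 and the ring, four different substituents, and C8 and C7 make a vinyl group with C7 as its methylene end.

Both kinds of energy rest on the geometries computed at B3LYP-D3(BJ)/def2-SVP, and the harmonic frequencies are computed there too; every barrier below is computed at B3LYP-D3(BJ)/def2-SVP in the gas phase; a barrier means, for both members, the height above the reactant at its lowest located minimum; a gap is called only where it is larger than 1.0 kcal/mol; for the free energies every molecule counts as an ideal gas at 1 atm and 298.15 K.

For the 2-furyl member the barrier in electronic energy is 48.6 kcal/mol, for the 4-(trifluoromethyl)phenyl member it is 47.5 kcal/mol: the two lie 1.1 kcal/mol apart, and the 4-(trifluoromethyl)phenyl member has the lower barrier.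

In free energy the calculation gives 48.5 kcal/mol for the 2-furyl member and 48.1 kcal/mol for the 4-(trifluoromethyl)phenyl member; the gap, 0.4 kcal/mol, is too close to call.

Going from electronic energy to free energy, the barrier of the 2-furyl member moves by -0.1 kcal/mol, that of the 4-(trifluoromethyl)phenyl member by +0.6 kcal/mol; the 4-(trifluoromethyl)phenyl member's barrier less the 2-furyl member's makes a gap of -1.1 kcal/mol before the change and of -0.4 kcal/mol after, a move of 0.7 kcal/mol.

With 245 pairs of 186 reactions of this class counted, a gap moves by 0.3 kcal/mol in the median where a barrier moves by 0.4 kcal/mol (sizes alone), and by 0.6 kcal/mol or less in eight pairs of ten; among the 158 pairs with a called gap in electronic energy the order is the same in free energy for 145, the other way round for none and too close to call for 13; this pair is among those counted.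

With a further pair of the class in view, the estimate of the gap in free energy is the gap in electronic energy, to within 0.6 kcal/mol in eight cases of ten; a barrier by itself moves by 0.4 kcal/mol in the median, more than a gap (0.3 kcal/mol) but less than twice as far; none of these numbers says how accurate the harmonic treatment is.

The gap of this pair moves by 0.7 kcal/mol, which lies beyond the 0.6 kcal/mol that covers eight cases of ten; and the order that is called in electronic energy cannot be called in free energy.

How often such an estimate holds was counted on some computed cases of the class; for further cases it may hold less often.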